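The step under discussion is `C=C(N1CCCC1)/[CH:2]=[CH:7]\[CH:8]=[CH:3]/[CH3:5]>>C=C(N1CCCC1)[CH2:2]/[CH:7]=[CH:8]\[CH:3]=[CH2:5]`. On the left, C5 is a methyl carbon that carries H5 and stands on C3. C3 is one end of a chain of alternating double and single bonds running through C8 and C7 to C2. The neighbour of C2 outside that chain carries a terminal methylene and, through its nitrogen, a pyrrolidine ring. On the right, C2 holds the former H5 as a saturated carbon, and C5 has become a terminal methylene. H5-C2 forms and H5-C5 breaks. C5-C3 rises to a double bond, and so does C8-C7, while C3-C8 and C7-C2 each drop to a single bond.

As drawn, from left to right, this step is a [1,5]-sigmatropic hydrogen shift.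

The saddle point and the minima on both sides were optimised at B3LYP-D3(BJ)/def2-SVP, and each other level is a single point on those structures. This discussion concerns that one saddle point and its two minima, nothing beyond them. How high is the barrier to this shift of H5? What happens to that number when the level changes and the structures stay as they are? And what energy separates the two minima at each level? Unless something else is named, barriers are counted from the reactant at its lowest located minimum and given in electronic energy, in the gas phase, at B3LYP-D3(BJ)/def2-SVP.

Take first the level that shares its basis set with the geometry's own: with B3LYP-D3(BJ)/def2-SVP as the reference, ωB97X-D/def2-SVP//B3LYP-D3(BJ)/def2-SVP gives a barrier, counted from the reactant at its lowest located minimum, that is 1.2 kcal/mol higher, in electronic energy in the gas phase. The next level differs in both functional and basis set: with B3LYP-D3(BJ)/def2-SVP as the reference, PBE0-D3(BJ)/def2-TZVP//B3LYP-D3(BJ)/def2-SVP gives a barrier, counted from the reactant at its lowest located minimum, that is 1.1 kcal/mol lower, in electronic energy in the gas phase. The third level also differs in both: with B3LYP-D3(BJ)/def2-SVP as the reference, M06-2X/6-311+G(d,p)//B3LYP-D3(BJ)/def2-SVP gives a barrier, counted from the reactant at its lowest located minimum, that is 2.0 kcal/mol higher, in electronic energy in the gas phase.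

Now for the barriers themselves. Carrying H5 from C5 to C2 takes a 37.5 kcal/mol barrier in electronic energy above the reactant at its lowest located minimum at B3LYP-D3(BJ)/def2-SVP in the gas phase. The single point on the shared basis set yields a 38.7 kcal/mol barrier in electronic energy above the reactant at its lowest located minimum at ωB97X-D/def2-SVP//B3LYP-D3(BJ)/def2-SVP in the gas phase. The second single point comes to a 36.4 kcal/mol barrier in electronic energy above the reactant at its lowest located minimum at PBE0-D3(BJ)/def2-TZVP//B3LYP-D3(BJ)/def2-SVP in the gas phase. The series closes with a 39.5 kcal/mol barrier in electronic energy above the reactant at its lowest located minimum at M06-2X/6-311+G(d,p)//B3LYP-D3(BJ)/def2-SVP in the gas phase.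

The two ends of the step remain, the methyl-bearing triene on the left and the isomer with its terminal methylene at C5 on the right. The optimised minima have a reaction energy of 3.2 kcal/mol in electronic energy between the reactant and the product, each at its lowest located minimum at B3LYP-D3(BJ)/def2-SVP in the gas phase. On the shared basis set, the single point supplies a reaction energy of 2.5 kcal/mol in electronic energy between the reactant and the product, each at its lowest located minimum at ωB97X-D/def2-SVP//B3LYP-D3(BJ)/def2-SVP in the gas phase. The next single point supplies a reaction energy of 3.0 kcal/mol in electronic energy between the reactant and the product, each at its lowest located minimum at PBE0-D3(BJ)/def2-TZVP//B3LYP-D3(BJ)/def2-SVP in the gas phase. The last of the series supplies a reaction energy of 1.7 kcal/mol in electronic energy between the reactant and the product, each at its lowest located minimum at M06-2X/6-311+G(d,p)//B3LYP-D3(BJ)/def2-SVP in the gas phase.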